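Start with the drawing, and with what sits on the reacting atoms: `FC(F)c1cc[c:3]([N+:1]#[C-:9])cc1>>FC(F)c1cc[c:3]([C:9]#[N:1])cc1`. As drawn, from left to right, this step is a rearrangement of an isocyanide to a nitrile.

Left side: the molecule is an aryl isocyanide, a benzene ring with two substituents para to each other. One is the difluoromethyl group, a carbon attached to the ring and carrying two fluorines and one hydrogen. The other is the isocyanide group, attached through its nitrogen: N1 sits on ring carbon C3. N1 has a triple bond to C9 and a formal plus charge. C9 is the terminal atom, with nothing else attached and a formal minus charge. C3 has two ring carbons as its other neighbours, and each of those bears a hydrogen.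

Right side: the molecule is para-(difluoromethyl)benzonitrile, with the cyano group attached to the ring through its carbon. Here C9 sits on C3 and has a triple bond to N1, which is the terminal atom. Neither atom carries a formal charge on this side.

Bond changes, read straight off the labels: C3-C9 forms, and it is the new bond on the product side. C3-N1 breaks, and it is gone from that side.

The energies are electronic, in the gas phase; both levels are run on one set of geometries, from B3LYP-D3(BJ)/def2-SVP; a reaction energy is the difference between the reactant and the product, each at its lowest located minimum. At B3LYP-D3(BJ)/def2-SVP this step's reaction energy is -19.1 kcal/mol; at B3LYP-D3(BJ)/def2-TZVP it is -20.7 kcal/mol; that is a shift of -1.6 kcal/mol. In this class, with 192 steps counted, the median shift is -1.6 kcal/mol, with eight of ten between -1.7 kcal/mol and -1.3 kcal/mol; this step, one of those counted, lies inside that span. As to a further step of the class, take 1.6 kcal/mol off its reaction energy at B3LYP-D3(BJ)/def2-SVP to estimate the one at B3LYP-D3(BJ)/def2-TZVP, with a margin of 0.3 kcal/mol, as far as that span reaches from the median; that margin is on the change of level alone. On this step -19.1 kcal/mol less 1.6 kcal/mol gives -20.7 kcal/mol, which is the value computed at B3LYP-D3(BJ)/def2-TZVP to the tenth.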